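`O=C(c1ccco1)[CH:9]=[CH2:6].C[C:8](=[O:4])[O:5][OH:2]`

Question: how does the transfer of O2 from `C[C:8](=[O:4])[O:5][OH:2]` to the vinyl group of `[CH2:6]=[CH:9]C(=O)c1ccco1` run, how high is its barrier, and how did a forecast made from the structures alone compare with the calculation?

On seeing the structures, the forecaster pictured a single motion in which the peroxide oxygen would go to both vinyl carbons at once. It reasoned that the proton would slide across to the carbonyl oxygen of the peracid in that same motion. The forecaster thought of the peroxide oxygen as the taker of electrons and of the alkene as the giver. It reasoned that the ketone next to the double bond should drain the two carbons of electron density. The forecaster concluded that the barrier would therefore stand above that of a plain alkyl-substituted alkene. It expected that the peroxide bond would have to be lengthened substantially at the saddle point. The forecaster assumed that the proton would still be on its own oxygen there, with the contact to the carbonyl oxygen expected to have tightened. The forecaster judged that bond breaking would be advanced and that bond forming to carbon would trail. From this it guessed a central transition state.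

Now the structures as drawn. Partner A is `[CH2:6]=[CH:9]C(=O)c1ccco1`, which bears C6 and C9, and partner B is `C[C:8](=[O:4])[O:5][OH:2]`, which bears O2, O4, O5, C8 and H2. In the labelled reaction `O=C(c1ccco1)[CH:9]=[CH2:6].C[C:8](=[O:4])[O:5][OH:2]>>O=C(c1ccco1)[C@H:9]1[CH2:6][O:2]1.C[C:8]([OH:4])=[O:5]` the bonds C6-O2 and C9-O2 form and close the three-membered ring of the epoxide. H2-O4 forms as well, while O2-H2 and O2-O5 break, which leaves acetic acid as the second product.

The peroxide bond comes up at once in the geometry. In the optimised structures there is an O2-O5 distance of 1.43 Å at the reactant end of the path and an O2-O5 distance of 1.81 Å at the transition state. The forecast of 1.87 Å for O2-O5 was 0.06 Å too long, which counts as a hit. The proton is the next question. It starts with an O2-H2 distance of 0.99 Å at the reactant end of the path, and the saddle point shows an O2-H2 distance of 1.02 Å at the transition state. Its distance to the receiving oxygen is given by an H2-O4 distance of 1.62 Å. On that contact, the forecast of 1.35 Å for H2-O4 was 0.27 Å too short. For the two carbon-oxygen contacts, C6-O2 at the transition state, 1.84 Å, is shorter than C9-O2, 2.22 Å. The saddle point, with the ketone carbonyl s-cis to the reacting double bond, has a single imaginary frequency of 511i cm-1.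

How far has each bond come? Here by bond order is meant the Wiberg bond order in the IAO basis, by charge the IAO charge, at B3LYP-D3(BJ)/def2-SVP. At the terminal carbon, C6-O2 has covered 47% of the way to its product bond order at the transition state, and in the peroxide link O2-O5 has covered 46% of the way to its product bond order. At the inner carbon, C9-O2 has covered 26% of the way to its product bond order. For the proton, H2-O4 has covered 12% of the way to its product bond order, and O2-H2 has covered 10% of the way to its product bond order. Over the whole set, on average the several forming and breaking bonds stand at 28% of their change in bond order. As to where the saddle point lies on the path, the blind forecast that the transition state would be central does not hold: the transition state is early.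

What remains is the energy. For it, the level is ωB97M-V/def2-TZVP//B3LYP-D3(BJ)/def2-SVP in the gas phase and the energies are given in electronic energy, unless something else is named; a barrier is counted from the complex of the two partners. Splitting the saddle point into its two molecules shows that the electronic distortion energy of partner A at B3LYP-D3(BJ)/def2-SVP in the gas phase, 2.9 kcal/mol, is smaller than that of partner B, 23.9 kcal/mol. Against this cost stands an electronic interaction energy of -11.6 kcal/mol between the two distorted partners at the transition state at B3LYP-D3(BJ)/def2-SVP in the gas phase. The reaction ends with a reaction energy of -51.8 kcal/mol in electronic energy between the minima at the two ends of the path at ωB97M-V/def2-TZVP//B3LYP-D3(BJ)/def2-SVP in the gas phase. The climb to the saddle point comes out as a 33.0 kcal/mol barrier in electronic energy above the complex of the two partners at ωB97M-V/def2-TZVP//B3LYP-D3(BJ)/def2-SVP in the gas phase. The blind forecast of 20.0 kcal/mol for the barrier in electronic energy above the complex of the two partners at ωB97M-V/def2-TZVP//B3LYP-D3(BJ)/def2-SVP in the gas phase was 13.0 kcal/mol too low.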